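`C/[C:5](N)=[N:1]\[C@@H:7](N)[OH:8]`

Bonds to make and break, C5-O8 and C7-O8, in the step `C/[C:5](N)=[N:1]\[C@@H:7](N)[OH:8]>>C[C@@:5](N)(/[N:1]=[CH:7]\N)[OH:8]`. A class means here the same pattern of bonds that form, break or change their order, between the same elements; its members are steps of two public data sets, computed anew.

Reactant to begin with. It is an open chain with no ring, and N1 stands in the middle of it, joined to two carbons. C5 is an amidine carbon: it carries a methyl group and an amino group and is double-bonded to N1. C7 is a saturated carbon: it carries one hydrogen, a second amino group and the hydroxyl oxygen O8, and it is single-bonded to N1. C7 has four different groups on it, so it is the stereocentre of the reactant as drawn. C5, with three neighbours, is no stereocentre here.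

The group that moves is the hydroxyl, O8 with its hydrogen. It leaves C7 and ends up on C5, the carbon on the far side of N1. C7-O8 breaks and C5-O8 forms in the same step. C5-N1 drops to a single bond, and C7-N1 rises to a double bond. Four bonds change among four atoms, C5, N1, C7 and O8, and at the saddle point these reacting atoms form a ring of four atoms. The methyl group, both amino groups and the hydrogen on C7 stay where they are drawn.

New in the product `C[C@:5](N)([OH:8])/[N:1]=[CH:7]\N` are the C5-O8 bond and the double bond between C7 and N1. C5 now bears a methyl group, an amino group, the hydroxyl and N1, four different groups, and is the stereocentre of the product as drawn. C7 now bears one hydrogen and an amino group, and the amidine unit sits at C7.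

Electronic energies in the gas phase, barriers from the minimum at the reactant end of the path; both levels on geometries from B3LYP-D3(BJ)/def2-SVP.

Between B3LYP/def2-SVP and B3LYP-D3(BJ)/def2-SVP this step's barrier moves by -0.9 kcal/mol: from 50.1 kcal/mol to 49.2 kcal/mol. For that change the class's median is -0.7 kcal/mol over 72 steps computed alike; eight of ten lie between -1.3 kcal/mol and -0.2 kcal/mol; this step lies inside that span. In eight of ten or more of these steps the class's median, added to the barrier at B3LYP/def2-SVP, gave the barrier at B3LYP-D3(BJ)/def2-SVP to within 0.6 kcal/mol: on a next step of the class computed alike allow for that much. For this step too the sum came within the allowance: 49.4 kcal/mol, 0.2 kcal/mol from its barrier at B3LYP-D3(BJ)/def2-SVP; taken as it is, the barrier at B3LYP/def2-SVP misses that at B3LYP-D3(BJ)/def2-SVP by 0.9 kcal/mol; this step is itself among the 72 steps counted.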